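Which bonds have to be made and broken in `O=[C:2]=[CH:1]Cl.C[C:7]1=[CH:4]C1>>C[C@@:7]12C[C@@H:4]1[C:2](=O)[C@H:1]2Cl`? As drawn, from left to right, this step is a [2+2] cycloaddition of a ketene with an alkene to a cyclobutanone. Two new bonds are needed, C1-C7 and C2-C4. Does anything break outright? As drawn, nothing does: C1-C2 drops to a single bond, and C4-C7 drops to a single bond. Does any atom leave? Every atom of both molecules stands in the product.

Now, what does each reacting atom carry? The ketene is `O=[C:2]=[CH:1]Cl`. Its central carbon is C2, with a double bond to oxygen on one side and a double bond to C1 on the other. C1 bears one hydrogen and one chlorine. The alkene is `C[C:7]1=[CH:4]C1`. Its double bond, C4-C7, is part of a three-membered ring, and the third ring atom is a methylene carbon bonded to both C4 and C7. C7 carries a methyl group, and C4 carries one hydrogen.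

Which end of the ketene goes with which end of the alkene? Read the labels: the chlorine-bearing carbon C1 is joined to the methyl-bearing carbon C7, and the carbon with the oxygen, C2, is joined to C4, the alkene carbon with the hydrogen.

What is new in `C[C@@:7]12C[C@@H:4]1[C:2](=O)[C@H:1]2Cl`? You now have a four-membered ring of C1, C2, C4 and C7, and it shares the C4-C7 bond with the three-membered ring. C2 keeps its oxygen as a ring ketone, C1 keeps its hydrogen and chlorine, C7 keeps its methyl group, and C4 keeps its hydrogen. The drawing marks a configuration at C1, C4 and C7.

Both barriers count from the separated molecules, at B3LYP-D3(BJ)/def2-SVP, with geometries and harmonic frequencies of that level, as ideal gases at 298.15 K and 1 atm each; in this class two molecules meet at the saddle point. Added here are the changes in zero-point energy and thermal enthalpy and the entropy term, which is minus the temperature times the change in entropy. 5.7 kcal/mol in electronic energy, 19.4 kcal/mol in free energy: a correction of +13.7 kcal/mol. The entropy term alone comes to +13.1 kcal/mol: at the saddle point two molecules move as one unit, and free motion has turned into vibration. 86 reactions of the class are counted: their median correction is +14.1 kcal/mol, and four of five run from +12.9 kcal/mol to +14.9 kcal/mol; here it lies inside that range. A margin of 1.2 kcal/mol around the electronic barrier plus 14.1 kcal/mol took in at least four in five of these reactions: keep it for a further reaction. This reaction's own sum, 19.8 kcal/mol, misses the computed 19.4 kcal/mol by 0.4 kcal/mol: inside the margin.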